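`Br[C:6]([CH:9]=[CH2:8])=[CH2:5].FC(F)C[CH:4]=[O:3]`

The question: how high is the barrier of the step below, and what does that number depend on? Bromine sits on C6 in `Br[C:6]([CH:9]=[CH2:8])=[CH2:5]`. C6 carries a double bond to the methylene end C5 and a single bond to C9, and C9 carries a double bond to the methylene end C8. In `FC(F)C[CH:4]=[O:3]`, C4 carries a hydrogen, a double bond to O3 and a methylene group that bears a difluoromethyl group. The product is `FC(F)C[C@H:4]1[CH2:5][C:6](Br)=[CH:9][CH2:8][O:3]1`, whose ring of six atoms runs O3, C4, C5, C6, C9, C8, with bromine still on C6. The step drawn here, read from left to right, is a hetero-Diels-Alder reaction of a diene with a heterodienophile. Two bonds form, C5-C4 and C8-O3. C6-C9 rises to a double bond, C5-C6 drops to a single bond, C9-C8 drops to a single bond, and C4-O3 drops to a single bond. The transition state is endo, and its reacting atoms form a ring of six atoms.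

How high is its saddle point, how does that number respond to the kind of energy, and what does it owe to the starting point of the count? What follows is electronic energy at ωB97M-V/def2-TZVP on geometries from B3LYP-D3(BJ)/def2-SVP in the gas phase, with each barrier counted from the separated molecules, wherever nothing else is named. On this convention the step has a 22.7 kcal/mol barrier in electronic energy above the separated molecules at ωB97M-V/def2-TZVP//B3LYP-D3(BJ)/def2-SVP in the gas phase.

Zero-point energy is the vibrational energy that a molecule retains even in its lowest state. Once it enters the count, the step has a 24.8 kcal/mol barrier in electronic energy with zero-point energy above the separated molecules at ωB97M-V/def2-TZVP//B3LYP-D3(BJ)/def2-SVP in the gas phase. Enthalpy comes next, with a 24.0 kcal/mol barrier in enthalpy above the separated molecules at ωB97M-V/def2-TZVP//B3LYP-D3(BJ)/def2-SVP in the gas phase. The calculation then places free energy at a 38.0 kcal/mol barrier in free energy (harmonic, 1 atm) above the separated molecules at ωB97M-V/def2-TZVP//B3LYP-D3(BJ)/def2-SVP in the gas phase. The treatment of the low modes brings a 38.9 kcal/mol barrier in free energy (low modes after Grimme, 1 atm) above the separated molecules at ωB97M-V/def2-TZVP//B3LYP-D3(BJ)/def2-SVP in the gas phase. What remains is the standard state, and here the step has a 37.0 kcal/mol barrier in free energy (low modes after Grimme, 1 M) above the separated molecules at ωB97M-V/def2-TZVP//B3LYP-D3(BJ)/def2-SVP in the gas phase. With harmonic modes, the same change of standard state gives a 36.1 kcal/mol barrier in free energy (harmonic, 1 M) above the separated molecules at ωB97M-V/def2-TZVP//B3LYP-D3(BJ)/def2-SVP in the gas phase.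

From where is the barrier counted? The two partners offer a second zero, the complex that they form, and the step then has a 26.0 kcal/mol barrier in electronic energy above the complex of the two partners at ωB97M-V/def2-TZVP//B3LYP-D3(BJ)/def2-SVP in the gas phase. Counted from the complex of the two partners the barrier in electronic energy at B3LYP-D3(BJ)/def2-SVP in the gas phase is 4.9 kcal/mol higher than counted from the separated molecules. The depth of the complex is no sharp number here: in a double-zeta basis close partners borrow each other's basis functions, and that lowers both the complex and the transition state by a few kcal/mol against the separated molecules. For free energy with the low modes treated after Grimme, this second zero gives a 29.6 kcal/mol barrier in free energy (low modes after Grimme, 1 M) above the complex of the two partners at ωB97M-V/def2-TZVP//B3LYP-D3(BJ)/def2-SVP in the gas phase.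

Where does the step lead? The path ends with a -25.9 kcal/mol reaction energy in electronic energy between the minima at the two ends of the path at ωB97M-V/def2-TZVP//B3LYP-D3(BJ)/def2-SVP in the gas phase. The geometry level has a -24.4 kcal/mol reaction energy in electronic energy between the minima at the two ends of the path at B3LYP-D3(BJ)/def2-SVP in the gas phase.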